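`C=C/[CH:9]=[N+:8](/C)[O-:6].C1COC([C:1]#[N:3])O1`

I have to make two bonds, C9-N3 and O6-C1. Here is the step as drawn: `C=C/[CH:9]=[N+:8](/C)[O-:6].C1COC([C:1]#[N:3])O1>>C=C[C@@H:9]1[N:8](C)[O:6][C:1](C2OCCO2)=[N:3]1`.

I read the left molecule. C9 carries a hydrogen and the vinyl group, and it is double-bonded to N8. N8 carries the methyl group and a formal plus charge. O6 is bonded to N8 and carries a formal minus charge. That gives a row of three atoms: C9, N8, O6.

I read the other molecule. C1 and N3 are the two ends of the cyano group, joined by a triple bond. C1 hangs on a ring carbon that bears both oxygens of a five-membered ring.

Now I connect them. O6 goes to C1. C9 goes to N3. A new ring closes, with five members: C9, N8, O6, C1, N3. Nothing breaks outright as drawn. C9-N8 drops to a single bond. N3-C1 goes from triple to double. N8 and O6 end without formal charges. The vinyl group stays on C9, and the methyl group stays on N8. O6 ends bonded to N8 and C1. N3 ends bonded to C9 and C1. C9 now carries four different groups.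

As drawn, from left to right, this step is a 1,3-dipolar cycloaddition of a nitrone to a nitrile.

I fix my bookkeeping now. Barriers are counted from the complex of the two partners; unless something else is named they are given in electronic energy, in the gas phase, at B3LYP-D3(BJ)/def2-SVP. The bond orders are of Wiberg's kind, in the IAO basis.

I walk the path from the reactant end. I keep my eye on C9 and N3, and on O6 and C1. In the calculation, at 3% of the stretch of the path in which the bonds change the electronic energy at B3LYP-D3(BJ)/def2-SVP in the gas phase is 7.4 kcal/mol above the complex of the two partners, with C9-N3 at 2.68 Å (bond order 0.04), O6-C1 at 2.35 Å (0.09).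

Where does the transition state lie? The transition state comes at 53% of the stretch of the path in which the bonds change.

How far have the bond changes come there? Judged by how far the bond changes have come at the transition state, 41% on average (under 40% early, over 60% late), the transition state is central; the per cent of the stretch says where it lies on the way, which is another measure.

How high is the climb to that saddle point? The climb comes out as a 20.0 kcal/mol barrier in electronic energy above the complex of the two partners at B3LYP-D3(BJ)/def2-SVP in the gas phase. Beside it the calculation also has a 19.6 kcal/mol barrier in electronic energy above the complex of the two partners at ωB97M-V/def2-TZVP//B3LYP-D3(BJ)/def2-SVP in the gas phase.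

The path runs in one stage.

I go on along the path and return to C9-N3 and O6-C1. On the computed path, at 96% of the stretch of the path in which the bonds change the electronic energy at B3LYP-D3(BJ)/def2-SVP in the gas phase is 4.7 kcal/mol below the complex of the two partners, with C9-N3 at 1.55 Å (bond order 0.91), O6-C1 at 1.39 Å (1.01). At 96% of that stretch the path is not yet at its end: the energy there lies 6.8 kcal/mol above the minimum at the product end of the path. The calculation gives a -11.5 kcal/mol reaction energy in electronic energy between the minima at the two ends of the path at B3LYP-D3(BJ)/def2-SVP in the gas phase.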